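Across `CN=[C:4]=[N:7]C.COC(OC)[C:1](=[O:8])[OH:2]>>C/N=[C:4](/[NH:7]C)[O:8][C:1](C(OC)OC)=[O:2]`, N7-H2 and C4-O8 have to be made and O2-H2 has to be broken.

The step drawn here, read from left to right, is an addition of a carboxylic acid to a carbodiimide over a ring of six, giving the O-acylisourea.

What are the two molecules on the left? One is the carbodiimide, in which two nitrogens are each doubly bonded to the central carbon C4 and each bears a methyl group; N7 is one of these nitrogens. The other is the carboxylic acid. C1 is its carboxyl carbon, O8 its carbonyl oxygen and O2 its hydroxyl oxygen, which carries H2. On C1 sits a carbon that bears two methoxy groups.

What stands on the right? There is one molecule, the O-acylisourea, and O8 is the atom that joins its two parts, with a bond to C1 and the new bond to C4.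

Where is the acid's hydrogen? H2 is bonded to O2 on the left and to N7 on the right, where N7 bears it beside the methyl group.

What happens to the double bonds at the reacting atoms? N7-C4 drops to a single bond, and O8-C1 drops to a single bond. C1-O2 rises to a double bond, and O2 is the carbonyl oxygen of the product.

In this class two molecules become one; both reaction energies are differences between the separate, relaxed molecules of the two sides, product side less reactant side; everything here is at B3LYP-D3(BJ)/def2-SVP in the gas phase, the geometries and harmonic frequencies too; each species counts as an ideal gas at 1 atm, 298.15 K. In electronic energy the reaction energy is -21.2 kcal/mol, in free energy -5.6 kcal/mol: this step's correction comes to +15.6 kcal/mol. Two molecules end as one, so free motion has turned into vibration: the entropy term alone comes to +13.4 kcal/mol; the remaining +2.2 kcal/mol of the correction comes from zero-point energy and thermal enthalpy. Leaving the class aside and counting all 22,021 computed steps in which two molecules become one, none larger than 28 non-hydrogen atoms, around a median of +18.1 kcal/mol, four in five of the corrections lie from +16.1 kcal/mol to +19.7 kcal/mol; so a step of no known class is estimated by its electronic reaction energy plus 18.1 kcal/mol, with 2.0 kcal/mol as the margin. That count is mostly of cycloadditions, though, and a whole class of any kind can lie outside its margin, often at about 15 kcal/mol. In this class by itself 49 steps are counted: a median correction of +15.1 kcal/mol, with four in five from +14.5 kcal/mol to +16.5 kcal/mol; this step's own correction lies inside that range. Knowing the class sharpens the estimate: add 15.1 kcal/mol to the electronic reaction energy of a further step to reach the one in free energy, margin 1.4 kcal/mol, that range's farthest reach from its median; the two margins come from how far the corrections scatter; the error of the level itself is in neither. Worked on this step, the rule by the count of molecules gives -3.1 kcal/mol; computed: -5.6 kcal/mol; 2.5 kcal/mol apart, outside the count's margin of 2.0 kcal/mol. By the class's rule the estimate is -21.2 kcal/mol plus 15.1 kcal/mol, or -6.1 kcal/mol: a gap of 0.5 kcal/mol to the computed -5.6 kcal/mol, inside that rule's margin of 1.4 kcal/mol; the nearer estimate is the class's.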